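`CC(C)(C)O[C:5]1=[C:2](C(F)(F)F)[CH2:3][S:1](=O)(=O)[CH2:7]1`

Two methylene carbons, C3 and C7, flank the sulfur S1 in the reactant on the left of `CC(C)(C)O[C:5]1=[C:2](C(F)(F)F)[CH2:3][S:1](=O)(=O)[CH2:7]1>>CC(C)(C)O[C:5]([C:2](C(F)(F)F)=[CH2:3])=[CH2:7].O=[S:1]=O`, and S1 carries two doubly bonded oxygen atoms. The step drawn here, read from left to right, is a cheletropic loss of sulfur dioxide from a 3-sulfolene to a diene.

What does the ring hold? The reactant `CC(C)(C)O[C:5]1=[C:2](C(F)(F)F)[CH2:3][S:1](=O)(=O)[CH2:7]1` is a five-membered ring of S1, C3, C2, C5 and C7, with one carbon-carbon double bond, C2-C5. This double bond lies opposite the sulfur: C2 is joined to C3, and C5 is joined to C7.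

What sits on the two doubly bonded ring carbons? C2 bears a trifluoromethyl group and no hydrogen. C5 bears a tert-butoxy group, attached through its oxygen, and no hydrogen. The two sides of the ring differ: C3 has the carbon with the trifluoromethyl group as its neighbour, and C7 has the carbon with the tert-butoxy group.

Which bonds break? Two bonds break, C3-S1 and C7-S1. S1 holds no other bond to carbon, and it departs with its two oxygen atoms as `O=S=O`.

Which bonds change order? C3-C2 rises to a double bond. C5-C7 rises to a double bond. C2-C5 drops to a single bond.

What is new in the organic product? The diene `[CH2:7]=[C:5](OC(C)(C)C)[C:2](=[CH2:3])C(F)(F)F` has no ring: its two new double bonds end in the methylene carbons C3 and C7, and the trifluoromethyl and tert-butoxy groups remain on C2 and C5.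

Counted from the reactant at its lowest located minimum: electronic energies, gas phase, geometries from B3LYP-D3(BJ)/def2-SVP throughout. This step's barrier reads 19.9 kcal/mol at B3LYP/def2-SVP and 19.7 kcal/mol at B3LYP-D3(BJ)/def2-SVP, a move by -0.2 kcal/mol. Among the 477 steps of its class computed alike the median move is 0.0 kcal/mol; between -1.0 kcal/mol and +1.1 kcal/mol lie eight of ten: this step lies inside that span. The class's median move, 0.0 kcal/mol, is small: what counts on a next step of this class computed alike is the allowance: the barrier at B3LYP/def2-SVP with the median added came within 1.1 kcal/mol of the barrier at B3LYP-D3(BJ)/def2-SVP in eight of ten or more of these steps. For this step too the sum came within the allowance: 19.9 kcal/mol, 0.2 kcal/mol from its barrier at B3LYP-D3(BJ)/def2-SVP. On the same geometries the more reliable ωB97M-V/def2-TZVP gives this step a barrier of 33.8 kcal/mol.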